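Student: Can you walk me through this step of the substrate with a water molecule?

Tutor: Gladly, and one question will guide us: how high is its barrier? Here is the reaction as drawn: `c1(=O)[nH][c:8]([nH:9]cc1-c1nnc(c(c1)[C@H]1CC(F)(CC1)F)OC)=[O:7].[OH2:6]>>[nH]1[c:8]([n:9]cc(-c2nnc(OC)c(c2)[C@@H]2CCC(F)(F)C2)c1=O)[OH:7].[OH2:6]`

Read the labels on the left. The substrate carries a ring of six atoms with two ring nitrogens and two carbonyl groups. N9 bears H9 and is bonded to C8. C8 bears the carbonyl oxygen O7 and is also bonded to the other ring nitrogen. The water is O6 with H6 as one of its hydrogens. On the right, the former H6 sits on O7 and the former H9 sits on O6.

Two bonds form, O7-H6 and H9-O6, and two break, N9-H9 and H6-O6. In the drawn product, N9-C8 becomes a double bond and C8-O7 becomes a single bond.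

The step is a proton shift from a nitrogen to the oxygen of the carbonyl group beside it, with water carrying the proton.

What are the sizes of the bonds that change? For the bonds that break, the calculation gives N9-H9 at 1.02 Å at the path's reactant end and H6-O6 at 0.97 Å at the path's reactant end. For the new bonds, the optimised structures have an O7-H6 separation of 0.99 Å in the path's last minimum and H9-O6 at 0.98 Å at the path's end.

Now the transition state. Which of the two forming bonds is the shorter there? H9-O6 in the transition structure, 1.16 Å, is shorter than O7-H6, 1.25 Å. And the two bonds that break? The saddle point has an N9-H9 separation of 1.35 Å in the transition structure and H6-O6 at 1.19 Å at the transition state.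

Lengths alone leave open how much bonding each hydrogen shares with its two neighbours. For that, note that the Wiberg bond orders were taken from GFN2-xTB. Around H9, the computation shows a bond order of 0.34 for N9-H9 in the transition state and a bond order of 0.53 for H9-O6. Around H6, the same structure has a bond order of 0.46 for H6-O6 and a bond order of 0.37 for O7-H6. What of the two bonds at C8? The saddle point has a bond order of 1.30 for N9-C8 and a bond order of 1.36 for C8-O7.

Now for our question.

The neural network potential OrbMol v2 supplied the geometries and energies. The potential aims to copy ωB97M-V with def2-TZVPD. Electronic energies were corrected by a small network trained on similar steps at the potential's target DFT level.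

For the energies, the measure is gas-phase electronic energy, from the complex of the two partners.

The step carries a barrier that comes to 19.8 kcal/mol. One arrangement and conformer of the partners was followed, and a lower one may exist.

And where does the step come out? Its balance is a reaction energy of 9.5 kcal/mol from start to end of the path, with the products together as one complex. Zero-point energy is not part of the electronic energies, and a hydrogen moves in this step.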